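Start at the reactant end of the path, with every bond still as drawn, and read the whole step from the structures: `C[Si:4](C)(C)[C:3](C1CC1)=[O:7]>>C[Si:4](C)(C)[O:7][C:3]C1CC1`. The step drawn here, read from left to right, is a 1,2-shift of silicon from carbon to oxygen in an acylsilane.

The reactant is `C[Si:4](C)(C)[C:3](C1CC1)=[O:7]`, a neutral molecule with a formal charge on none of its atoms. Take the carbonyl carbon C3 there. It has three neighbours: the silicon Si4, the oxygen O7 through a double bond, and one carbon of a cyclopropyl group. Si4 has four neighbours, C3 and three methyl groups. O7 has a single neighbour, C3, and bears no substituent of its own. So Si4 and O7 are joined through C3, one atom apart.

Now the other end of the path. The product is `C[Si:4](C)(C)[O:7][C:3]C1CC1`, neutral as drawn too. Si4 still carries its three methyl groups, and its fourth neighbour is now O7. O7 has two neighbours, Si4 and C3, each through a single bond. C3 has two neighbours, O7 and the cyclopropyl carbon, and nothing else is drawn on it: it is a carbene carbon, and it bears no hydrogen.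

Now go through the differences bond by bond. Si4-O7 forms. Si4-C3 breaks. C3-O7 drops to a single bond. One bond forms and one breaks, both of them at Si4. Counting neighbours makes a quick check: silicon has four at both ends, C3 goes from three to two, and O7 goes from one to two.

The groups around these atoms stay put. The three methyl groups remain on Si4 from end to end, and the cyclopropyl group remains on C3. That cyclopropyl group is a three-membered carbon ring, drawn closed in both structures. The ring carbon attached to C3 bears one hydrogen, and the other two ring carbons are methylene carbons.

How far have Si4-O7 and Si4-C3 come at the saddle point, and where does that stand among steps of this kind?

At B3LYP-D3(BJ)/def2-SVP in the gas phase: electronic energies, counted from the minimum at the reactant end of the path; a bond's progress is the share made of its change in Wiberg bond order between the path's two ends. The step has a barrier of 33.4 kcal/mol and a reaction energy of +25.6 kcal/mol. The saddle point has Si4-O7 at 1.88 Å (bond order 0.40) and Si4-C3 at 2.03 Å (bond order 0.50). On the mean the two forming and breaking bonds have come 49% of their way at the saddle point; the 50 steps of its class computed alike show a median of 56%, eight of ten between 50% and 62%: this step lies at the lower edge of that span, within a point of its end. These steps split at their median reaction energy, +32.5 kcal/mol: the less uphill half has its saddle points at a median of 51%, the other half at 58%: in this class the bonds have come less far at the saddle points of the less uphill steps; this step is of the less uphill half. Beside two other classes computed alike, from the most downhill on, each with its median reaction energy and the median of how far the bonds have come at its saddle points: a 1,5-electrocyclisation of a C-vinyl azomethine ylide, 95 steps: -40.9 kcal/mol, 31%; a [3,3]-sigmatropic rearrangement of an allylic imidate to an amide (the Overman type), 97 steps: -19.2 kcal/mol, 45%; this step's class, 50 steps: +32.5 kcal/mol, 56%. Within 6 points of the median of this step's class: there lie eight of ten or more of its steps, and so much a next step of the class has to allow for; less far the less uphill that next step is.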